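Start with the groups around the reacting atoms in `COC(=O)C[C:1](=[CH2:4])[CH2:5][Se@@:9](C)=[O:8]>>COC(=O)C[C:1]([CH2:4][O:8][Se:9]C)=[CH2:5]`. C1 is an alkene carbon with three neighbours: the methylene end C4, the methylene C5, and a side-chain methylene that carries a methyl ester. As drawn, from left to right, this step is a [2,3]-sigmatropic rearrangement of an allylic sulfoxide or selenoxide (the Mislow-Evans type).

The reactant is an allylic selenoxide. C4 and C5 each bear two hydrogens and no further substituent, so C1 carries the only branch on the three-carbon allyl unit. C5 is bonded to Se9, which holds a methyl group and a double-bonded oxygen, O8. Selenium is drawn here with a defined configuration, and its two carbon neighbours are C5 and the methyl carbon.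

The product is an allylic selenenate ester, an open chain with oxygen in the middle of the new link: C4 is bonded to O8, and O8 is bonded to Se9, whose one carbon neighbour is the methyl group. No configuration is drawn at selenium on this side. C4-O8 is the new bond, and C5-Se9 is lost. C1-C5 rises to a double bond, which leaves C5 as the methylene end of the alkene. C4-C1 drops to a single bond, and Se9-O8 drops to a single bond.

One set of geometries, optimised at B3LYP-D3(BJ)/def2-SVP, serves both levels; reaction energies are differences between the reactant and the product, each at its lowest located minimum; the comparison is of electronic energies in the gas phase. This step's reaction energy is -16.0 kcal/mol at B3LYP-D3(BJ)/def2-SVP and -10.6 kcal/mol at B3LYP-D3(BJ)/def2-TZVP; that is a shift of +5.4 kcal/mol. Within the class, over 191 counted steps, the median shift is +11.6 kcal/mol and eight of ten fall between +6.4 kcal/mol and +13.1 kcal/mol; among those counted, this step lies under that span. Given a further step of the class, the reaction energy at B3LYP-D3(BJ)/def2-TZVP is estimated as the one at B3LYP-D3(BJ)/def2-SVP plus 11.6 kcal/mol, usually to within 5.2 kcal/mol, that span's farthest reach from its median; it is the shift's spread that the margin measures: how near either level comes to the true value is another matter. This step by the rule: -16.0 kcal/mol plus 11.6 kcal/mol comes to -4.4 kcal/mol; the value computed at B3LYP-D3(BJ)/def2-TZVP is -10.6 kcal/mol, a gap of 6.2 kcal/mol, outside the margin; the rule aside, only 5.4 kcal/mol separates the value at B3LYP-D3(BJ)/def2-SVP from the value at B3LYP-D3(BJ)/def2-TZVP: the estimate lies further off than that.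

How often such an estimate holds was counted on some computed cases of the class; for further cases it may hold less often.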